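On the left of `CC(C)(C)C[C@:9]1([Br:7])[N:4]=[N:5]1>>CC(C)(C)C[C:9][Br:7].[N:4]#[N:5]`, C9 carries the bromine Br7 and a methylene group, and that methylene is joined to a carbon bearing three methyl groups. N4 and N5 carry no substituent.

The step drawn here, read from left to right, is a loss of dinitrogen from a diazirine to a carbene.

What molecules stand on each side? On the left there is one, the diazirine `CC(C)(C)C[C:9]1([Br:7])[N:4]=[N:5]1`, a three-membered ring of C9, N4 and N5 with a double bond between N4 and N5. On the right there are two, the carbene `CC(C)(C)C[C]Br` and dinitrogen, `N#N`.

Which bonds are gone, and which are new? C9-N4 and C9-N5 break, and the ring is gone with them. No pair of atoms apart on the left is bonded on the right. N4-N5 is drawn as a triple bond on the right.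

What does this leave at C9? It has four neighbours on the left and two on the right.

All energies are electronic energies in the gas phase; both levels are run on one set of geometries, from B3LYP-D3(BJ)/def2-SVP; each reaction energy is taken between the separate, relaxed molecules of the two sides. At M06-2X/def2-TZVP this step's reaction energy is 9.9 kcal/mol; at ωB97M-V/def2-TZVP it is 7.6 kcal/mol: the reaction energy shifts by -2.3 kcal/mol. Over 107 counted steps of this class, the median shift is -2.6 kcal/mol and eight of ten fall between -2.9 kcal/mol and -1.8 kcal/mol; this step is among those counted and lies inside that span. On a further step of the class, the class's rule gives that step's reaction energy at ωB97M-V/def2-TZVP as the one at M06-2X/def2-TZVP less 2.6 kcal/mol, with a margin of 0.8 kcal/mol, as far as that span reaches from the median; what the margin covers is the shift's spread among the counted steps, not the error of either level. This step by the rule: 9.9 kcal/mol less 2.6 kcal/mol comes to 7.3 kcal/mol, where ωB97M-V/def2-TZVP gives 7.6 kcal/mol; the difference, 0.3 kcal/mol, is inside the margin.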